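Two groups mark the ends of the reacting chain in `CO[CH2:5]/[CH:4]=[CH:1]\[CH:3]=[CH:8]\c1ccccc1>>CO/[CH:5]=[CH:4]/[CH:1]=[CH:3]\[CH2:8]c1ccccc1`: C5 carries a methoxy group beside the migrating hydrogen H5, and C8 carries a phenyl ring. Between these two ends lie C4, C1 and C3. The step drawn here, read from left to right, is a [1,5]-sigmatropic hydrogen shift. As drawn, H5-C5 breaks and H5-C8 forms. In the drawn product, C5-C4 and C1-C3 each rise to a double bond, while C4-C1 and C3-C8 each drop to a single bond.

How high is the barrier of this step? From which point on the energy surface is it counted? And what becomes of the number when the level of theory or the medium is varied? To begin with a common footing, unless something else is named, barriers are counted from the reactant at its lowest located minimum and given in electronic energy, in the gas phase, at ωB97M-V/def2-TZVP//B3LYP-D3(BJ)/def2-SVP. On this footing, the step has a 36.3 kcal/mol barrier above the reactant at its lowest located minimum, in electronic energy at ωB97M-V/def2-TZVP//B3LYP-D3(BJ)/def2-SVP in the gas phase.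

The path itself sets out from a minimum of its own at the reactant end. Taken from that second starting point, the same saddle point has a 34.1 kcal/mol barrier above the minimum at the reactant end of the path, in electronic energy at ωB97M-V/def2-TZVP//B3LYP-D3(BJ)/def2-SVP in the gas phase.

The next question concerns the level of theory, with the structures held as they are. Level after level on the same structures (the saddle point and the minima on both sides, from B3LYP-D3(BJ)/def2-SVP), the barrier in electronic energy above the reactant at its lowest located minimum in the gas phase reads 33.2 kcal/mol at B3LYP-D3(BJ)/def2-SVP, 36.3 kcal/mol at M06-2X/6-31G(d), 34.1 kcal/mol at ωB97X-D/def2-SVP and 36.3 kcal/mol at ωB97M-V/def2-TZVP. Two of these values can then be set against the value from the level of the geometry. For the first of them, with B3LYP-D3(BJ)/def2-SVP as the reference, M06-2X/6-31G(d)//B3LYP-D3(BJ)/def2-SVP gives a barrier, counted from the reactant at its lowest located minimum, that is 3.1 kcal/mol higher, in electronic energy in the gas phase. For the second, with B3LYP-D3(BJ)/def2-SVP as the reference, ωB97X-D/def2-SVP//B3LYP-D3(BJ)/def2-SVP moves the barrier, counted from the reactant at its lowest located minimum, by no more than 0.9 kcal/mol, in electronic energy in the gas phase: the two values count as about the same.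

The medium is the last variation here, and each of two solvents enters through two continuum models. For acetonitrile, the first model gives this result: going from the gas phase to a conductor-like polarizable continuum model of acetonitrile at B3LYP-D3(BJ)/def2-SVP, in electronic energy, moves the barrier, counted from the reactant at its lowest located minimum, by 0.3 kcal/mol: the two values count as about the same. With the second model, going from the gas phase to the SMD (solvation model based on density) continuum model of acetonitrile at B3LYP-D3(BJ)/def2-SVP, in electronic energy, moves the barrier, counted from the reactant at its lowest located minimum, by 0.0 kcal/mol: the two values count as about the same. Toluene is treated in the same two ways. In the first, going from the gas phase to a conductor-like polarizable continuum model of toluene at B3LYP-D3(BJ)/def2-SVP, in electronic energy, moves the barrier, counted from the reactant at its lowest located minimum, by 0.2 kcal/mol: the two values count as about the same. In the second, going from the gas phase to the SMD (solvation model based on density) continuum model of toluene at B3LYP-D3(BJ)/def2-SVP, in electronic energy, moves the barrier, counted from the reactant at its lowest located minimum, by 0.0 kcal/mol: the two values count as about the same.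

Where does the step lead? Its end is `CO/C=C/C=C\Cc1ccccc1`, with the methoxy group now on a carbon of a double bond and the phenyl ring on a methylene carbon. The step has a reaction energy of -1.7 kcal/mol between the minima at the two ends of the path, in electronic energy at B3LYP-D3(BJ)/def2-SVP in the gas phase. It also has a reaction energy of -2.7 kcal/mol between the minima at the two ends of the path, in electronic energy at ωB97M-V/def2-TZVP//B3LYP-D3(BJ)/def2-SVP in the gas phase.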